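In the reactant `O=[C:10]1[O:4][C@@H:5]2[CH:6]=[CH:2][C@@:8]1(F)[CH:11]=[CH:1]2`, a fluorine atom sits on the bridgehead carbon C8, and a hydrogen atom sits on the other bridgehead carbon, C5. C8 carries no hydrogen: its four neighbours are the fluorine atom, the carbonyl carbon C10 and the alkene carbons C2 and C11. C5 has as neighbours its hydrogen atom, the ring oxygen O4 and the alkene carbons C6 and C1. C10 bears the carbonyl oxygen, which has no label, and is joined to O4, so an ester group spans the two bridgeheads through C10 and O4. The two other links between the bridgeheads are the carbon-carbon double bonds C2-C6 and C11-C1, and each of those four alkene carbons carries one hydrogen atom. Apart from the fluorine atom and the ester group, the skeleton bears hydrogen atoms alone. Three six-membered rings share the bridgeheads. The reaction as drawn is `O=[C:10]1[O:4][C@@H:5]2[CH:6]=[CH:2][C@@:8]1(F)[CH:11]=[CH:1]2>>O=[C:10]=[O:4].F[c:8]1[cH:2][cH:6][cH:5][cH:1][cH:11]1`. The step drawn here, read from left to right, is a retro-Diels-Alder loss of carbon dioxide from the bicyclic adduct of a 2-pyrone and an alkyne.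

Two bonds break, C8-C10 and C5-O4, and these are the two bonds that tie the ester bridge to the bridgeheads. In the same step, C10 and O4 leave with the carbonyl oxygen as carbon dioxide, `O=[C:10]=[O:4]`. O4-C10 rises to a double bond, and C10 then bears two double bonds. The six carbons that remain, C8, C2, C6, C5, C1 and C11, make up the ring of fluorobenzene, `F[c:8]1[cH:2][cH:6][cH:5][cH:1][cH:11]1`. The fluorine atom stays on C8, and the hydrogen atom stays on C5. C8-C2, C8-C11, C6-C5 and C5-C1, drawn single in the reactant, gain double-bond character. C2-C6 and C11-C1, drawn double in the reactant, are drawn in fluorobenzene as bonds of the benzene ring. In the product, C8 is bonded to the fluorine atom, C2 and C11, and C5 to its hydrogen atom, C6 and C1.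

How far a bond has come means the share that it has made of its change in Wiberg bond order between the path's two ends; energies are electronic, at B3LYP-D3(BJ)/def2-SVP, in the gas phase, counted from the minimum at the reactant end of the path. 13.1 kcal/mol is the barrier, -57.4 kcal/mol the reaction energy. The saddle point has C8-C10 at 1.78 Å (bond order 0.60) and C5-O4 at 1.89 Å (bond order 0.48). 38%: so far, on the mean, the two breaking bonds have come at the saddle point; over 372 steps of the class, computed alike, the median is 39%, and the middle eight tenths run from 36% to 41%: this step lies inside that span. These steps split at their median reaction energy, -53.4 kcal/mol: the more downhill half has its saddle points at a median of 39%, the other half at 39%: within a point of each other: in this class the two halves do not part; this step is of the more downhill half. Three classes, computed alike and ordered by their median reaction energies, each with that median and, behind it, the median of how far the bonds have come at its saddle points: this step's class, 372 steps: -53.4 kcal/mol, 39%; a transfer of two hydrogens from formic acid to a carbonyl group, drawn as one step, 198 steps: -17.6 kcal/mol, 42%; a 1,5-shift of a silyl group between the two oxygens of a silyl enol ether of a 1,3-dicarbonyl compound, 49 steps: +0.7 kcal/mol, 50%. In 0 of every 100 steps of this step's class the bond that stands in C8-C10's place is further along at the saddle point than the one in C5-O4's, in 83 the other way round; in 17 the two are level or no call can be made; in this step C5-O4 is the further along. Within 3 points of the median of this step's class: there lie eight of ten or more of its steps, and so much a next step of the class has to allow for.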